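`N/[N:1]=[C:6](\O)C[NH:3][CH3:9]`

A hydroxyl group on C6, an amino group on N1, a methyl group on N3: those are the groups you can read straight off this drawing, `N/[N:1]=[C:6](\O)C[NH:3][CH3:9]>>N[N:1]([C@@:6]1(O)C[NH:3]1)[CH3:9]`. The steps of its class are taken from two public data sets and computed anew: those in which the same pattern of bonds between the same elements forms, breaks and changes in order.

So what do you have on the left? Walk along the chain and you meet a molecule with a double bond between C6 and N1. N1 bears its amino group and, apart from C6, nothing else. C6 bears the hydroxyl group and a methylene group. That one methylene carbon stands between C6 and N3. N3 is an amine nitrogen with one hydrogen and the methyl carbon C9, which ends the chain.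

Which bonds change? Go through the two sides label by label, and you find four of them: two form, one breaks, one changes its order. Where is C9 on the right? It stands on N1, and the methyl group has left N3: C9-N3 breaks and C9-N1 forms. N3 has a new partner as well: N3-C6 forms. C6-N1 drops to a single bond. What about the amino group and the hydroxyl group? You will find none of their bonds among the four.

What is new in the product, `[CH3:9][N:1](N)[C@@:6]1(O)C[NH:3]1`? A three-membered ring of C6, N3 and the methylene carbon. C6 now bears the hydroxyl group, N1 and N3 on top of that methylene carbon; N1 bears the amino group, C6 and the methyl group; N3 keeps its hydrogen.

And at the saddle point? There the reacting atoms N1, C6, N3 and C9 form a ring of four atoms.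

On geometries from B3LYP-D3(BJ)/def2-SVP throughout: electronic energies in the gas phase, with barriers from the minimum at the reactant end of the path. Between M06-2X/def2-TZVP and ωB97M-V/def2-TZVP this step's barrier moves by -1.1 kcal/mol: from 96.7 kcal/mol to 95.6 kcal/mol. Its class, 101 steps computed alike, has a median of -0.8 kcal/mol for that change, with eight of ten from -1.9 kcal/mol to +0.4 kcal/mol: this step lies inside that span. In eight of ten or more of these steps the class's median, added to the barrier at M06-2X/def2-TZVP, gave the barrier at ωB97M-V/def2-TZVP to within 1.2 kcal/mol: on a next step of the class computed alike allow for that much. For this step too the sum came within the allowance: 95.9 kcal/mol, 0.3 kcal/mol from its barrier at ωB97M-V/def2-TZVP; taken as it is, the barrier at M06-2X/def2-TZVP misses that at ωB97M-V/def2-TZVP by 1.1 kcal/mol; this step is itself among the 101 steps counted.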